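Start with what is drawn and take nothing on trust. The reactant is `C=[CH:6][CH:3](O)[CH:8](O)[OH:7]`. C3 bears a hydroxyl group and sits between two carbons: C6, the inner carbon of a vinyl group, and C8. C8 in turn bears two hydroxyl groups, and the oxygen of one of them is O7. The products are `O/[CH:8]=[CH:3]\O` and `C=[CH:6][OH:7]`. In the one, C8 and C3 remain joined and each keeps a hydroxyl group. In the other, the vinyl carbon C6 now bears O7.

Reading one side against the other gives the list of changes. C6-O7 forms. C3-C6 breaks. C8-O7 breaks. C8-C3, drawn single in the reactant, rises to a double bond in the enediol. The four atoms C3, C6, O7 and C8 make up the ring of four atoms at the transition state, so the hydroxyl group travels from C8 to C6 as the vinyl group leaves C3.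

That is all the drawing says. What has to be known next? How high is the barrier? Where along the path does the transition state lie? Do the three bonds change as one, or in some sequence?

Two conventions have to be fixed ahead of any number. On the energies: barriers are counted from the minimum at the reactant end of the path; unless something else is named they are given in electronic energy, in the gas phase, at B3LYP-D3(BJ)/def2-SVP. On the bonds: charges are IAO charges and bond orders are Wiberg bond orders in the IAO basis.

The place to begin looking is the reactant end of the stretch, with an eye on the gap between O7 and the vinyl carbon and on the two bonds that are to be given up. There, 3% into the stretch of the path in which the bonds change, the electronic energy at B3LYP-D3(BJ)/def2-SVP in the gas phase stands at 28.7 kcal/mol above the minimum at the reactant end of the path; C6-O7 is 2.12 Å long (bond order 0.09), C3-C6 is 1.53 Å long (0.98), C8-O7 is 1.52 Å long (0.87).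

Now the sequence. O7 takes part in two of the changes, letting go of C8 and taking hold of C6, and for this pair the calculation finds that along the path C6-O7 and C8-O7 change together. What of the carbon-carbon bond that holds the vinyl group? As for that one, along the path C6-O7 changes before C3-C6.

Where is the top? In the calculation the transition state lies at 42% of the stretch of the path in which the bonds change. At that very place, C8-O7 is further along than C3-C6 at the transition state.

What does the summit cost? The path itself shows a 75.5 kcal/mol barrier in electronic energy above the minimum at the reactant end of the path at B3LYP-D3(BJ)/def2-SVP in the gas phase. A sceptic asks for a second opinion on the same geometries, and it comes out as an 80.7 kcal/mol barrier in electronic energy above the minimum at the reactant end of the path at ωB97M-V/def2-TZVP//B3LYP-D3(BJ)/def2-SVP in the gas phase.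

One question is left: what remains of each bond on the product side of the summit? The atom to watch is again C6, now between its old partner C3 and its new partner O7, and 75% into the stretch of the path in which the bonds change, the electronic energy at B3LYP-D3(BJ)/def2-SVP in the gas phase stands at 56.3 kcal/mol above the minimum at the reactant end of the path; C6-O7 is 1.41 Å long (bond order 0.97), C3-C6 is 2.04 Å long (0.28), C8-O7 is 2.35 Å long (0.03).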